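Which groups sit on the reacting atoms? The drawing shows them: `O=[C:8]=[CH:5]c1cccs1.COC(=O)OC[CH:6]=[O:7]>>COC(=O)OC[C@@H:6]1[C@H:5](c2cccs2)[C:8](=O)[O:7]1`. In the ketene, C5 carries a thiophene ring and one hydrogen and is doubly bonded to C8, and C8 carries a doubly bonded oxygen of its own. In the aldehyde, C6 carries one hydrogen and is doubly bonded to O7. The other neighbour of C6 is a methylene group, and that group bears a methyl carbonate through an oxygen.

What has to change? Two bonds form, C5-C6 and C8-O7. C5-C8 drops to a single bond, and C6-O7 drops to a single bond. The product holds a four-membered ring. As drawn, from left to right, this step is a [2+2] cycloaddition of a ketene with a carbonyl compound to a beta-lactone.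

How high should the climb be? The forecaster reasoned that the thiophene ring would make the ketene more stable and less reactive, and that this would raise the barrier somewhat. The forecaster judged that the group on the aldehyde side would have a small net effect. The forecaster argued that the lack of a Lewis acid would keep the barrier up, and that the orthogonal pi system of the ketene would keep it under that of a thermal cycloaddition of two alkenes.

And the energy of the whole step? The forecaster reasoned that trading two pi bonds for two sigma bonds should pay strongly. The forecaster expected the four-membered ring to give back a large part of that gain, and expected the lost conjugation between thiophene ring and ketene to cost something further. The forecaster concluded that the step would release energy on balance.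

So how high is the climb? For what comes now, the level is ωB97M-V/def2-TZVP//B3LYP-D3(BJ)/def2-SVP in the gas phase and the energies are given in electronic energy, unless something else is named; a barrier is counted from the separated molecules. The calculation finds a 20.0 kcal/mol barrier in electronic energy above the separated molecules at ωB97M-V/def2-TZVP//B3LYP-D3(BJ)/def2-SVP in the gas phase. The blind forecast of 25.0 kcal/mol for the barrier in electronic energy above the separated molecules at ωB97M-V/def2-TZVP//B3LYP-D3(BJ)/def2-SVP in the gas phase was 5.0 kcal/mol too high.

Where does the count begin? The same saddle point also carries a 26.7 kcal/mol barrier in electronic energy above the complex of the two partners at ωB97M-V/def2-TZVP//B3LYP-D3(BJ)/def2-SVP in the gas phase. Counted from the complex of the two partners the barrier in electronic energy at B3LYP-D3(BJ)/def2-SVP in the gas phase is 9.1 kcal/mol higher than counted from the separated molecules. One caution: in a basis of this size each partner borrows the other's basis functions once the two are close, which lowers the complex and the transition state by a few kcal/mol against the separated molecules (basis-set superposition).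

How much does the number depend on the method? On the geometries optimised at B3LYP-D3(BJ)/def2-SVP, the saddle point's and those of the minima on both sides, the barrier in electronic energy above the separated molecules in the gas phase comes to 13.6 kcal/mol at B3LYP-D3(BJ)/def2-SVP, 22.3 kcal/mol at B3LYP/6-31G(d), 17.9 kcal/mol at B3LYP-D3(BJ)/def2-TZVP, 21.2 kcal/mol at ωB97X-D/6-311+G(d,p) and 20.0 kcal/mol at ωB97M-V/def2-TZVP. Now the steps away from the geometry's own level. Set against B3LYP-D3(BJ)/def2-SVP, B3LYP/6-31G(d)//B3LYP-D3(BJ)/def2-SVP raises the barrier, counted from the separated molecules, by 8.7 kcal/mol, both in electronic energy in the gas phase. Set against B3LYP-D3(BJ)/def2-SVP, B3LYP-D3(BJ)/def2-TZVP//B3LYP-D3(BJ)/def2-SVP raises the barrier, counted from the separated molecules, by 4.3 kcal/mol, both in electronic energy in the gas phase, and set against B3LYP-D3(BJ)/def2-SVP, ωB97X-D/6-311+G(d,p)//B3LYP-D3(BJ)/def2-SVP raises the barrier, counted from the separated molecules, by 7.6 kcal/mol, both in electronic energy in the gas phase.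

What does a surrounding medium do to the count? Going from the gas phase to a conductor-like polarizable continuum model of toluene at B3LYP-D3(BJ)/def2-SVP, in electronic energy, raises the barrier, counted from the separated molecules, by 1.6 kcal/mol, and going from the gas phase to the SMD (solvation model based on density) continuum model of toluene at B3LYP-D3(BJ)/def2-SVP, in electronic energy, raises the barrier, counted from the separated molecules, by 2.1 kcal/mol. Going from the gas phase to a conductor-like polarizable continuum model of acetonitrile at B3LYP-D3(BJ)/def2-SVP, in electronic energy, raises the barrier, counted from the separated molecules, by 2.8 kcal/mol, and going from the gas phase to the SMD (solvation model based on density) continuum model of acetonitrile at B3LYP-D3(BJ)/def2-SVP, in electronic energy, raises the barrier, counted from the separated molecules, by 2.9 kcal/mol.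

Where does the step lead? The path ends with a reaction energy in electronic energy between the minima at the two ends of the path at ωB97M-V/def2-TZVP//B3LYP-D3(BJ)/def2-SVP in the gas phase that comes to -27.8 kcal/mol. Beside it stands a reaction energy in electronic energy between the minima at the two ends of the path at B3LYP-D3(BJ)/def2-SVP in the gas phase that comes to -24.8 kcal/mol. Last comes a reaction energy in electronic energy between the separate, relaxed molecules of the two sides at ωB97M-V/def2-TZVP//B3LYP-D3(BJ)/def2-SVP in the gas phase that comes to -34.5 kcal/mol. The blind forecast of -26.0 kcal/mol for the reaction energy in electronic energy between the separate, relaxed molecules of the two sides at ωB97M-V/def2-TZVP//B3LYP-D3(BJ)/def2-SVP in the gas phase was 8.5 kcal/mol too high.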